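In `c1ccc([C:3]([CH:10]=[C:1]=[O:5])=[O:2])cc1.C[C:9]#[CH:4]>>C[c:9]1[c:1](=[O:5])[cH:10][c:3](-c2ccccc2)[o:2][cH:4]1`, O2-C4 and C1-C9 have to be made, while O2-C3 and C10-C1 each drop to a single bond and the triple bond C4-C9 drops to a double bond. The step drawn here, read from left to right, is a [4+2] cycloaddition of an alpha-oxoketene with an alkyne to a 4H-pyran-4-one. The alpha-oxoketene `[O:5]=[C:1]=[CH:10][C:3](=[O:2])c1ccccc1` carries its reacting atoms as a chain: the carbonyl oxygen O2, the carbonyl carbon C3 with its phenyl group, the carbon C10 with one hydrogen, and the ketene carbon C1 with its oxygen O5. The alkyne `[CH:4]#[C:9]C` is terminal: C4 bears one hydrogen and C9 bears the methyl group. The new bond O2-C4 joins the carbonyl oxygen to the alkyne end with the hydrogen, and the new bond C1-C9 joins the ketene carbon to the end with the methyl group. C3-C10 rises to a double bond. The product `C[c:9]1[cH:4][o:2][c:3](-c2ccccc2)[cH:10][c:1]1=[O:5]` is a six-membered ring running through O2, C3, C10, C1, C9 and C4, with O5 outside the ring on C1. The geometries are those optimised in the gas phase, and a solvent model enters by single-point energies on them; every barrier is taken from the separated molecules; barriers are told in electronic energy, at B3LYP-D3(BJ)/def2-SVP. For this step the calculation gives a barrier of 16.5 kcal/mol in the gas phase and of 19.8 kcal/mol in a conductor-like polarizable continuum model of acetonitrile; the shift with the change of medium is +3.3 kcal/mol. In the class as counted, 277 steps, eight of ten shifts lie from +1.4 kcal/mol to +3.3 kcal/mol, around a median of +2.6 kcal/mol; this step, itself counted, lies at the upper edge of that span. Should a further step of the class come up, to get the barrier in the conductor-like model of acetonitrile, add 2.6 kcal/mol to the one in the gas phase; the margin that goes with the estimate is 1.2 kcal/mol (so far does the span reach from its median); the margin speaks of the shift alone and leaves open whether the continuum model is right. Taking this step as the case, 16.5 kcal/mol plus 2.6 kcal/mol is 19.1 kcal/mol, and the calculation in the conductor-like model of acetonitrile has 19.8 kcal/mol; the two lie 0.7 kcal/mol apart, inside the margin; without the 2.6 kcal/mol of the rule the gap is 3.3 kcal/mol. On the same geometries the more reliable ωB97M-V/def2-TZVP gives this step a gas-phase barrier of 24.8 kcal/mol.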